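`COC(=O)[C@@:6]12[C@@H](SC)C[C@@H:3]([CH:8]=[CH:5]1)[O:1][C:4]2=O`

What I look for on this bicyclic compound are the groups on the reacting atoms: C6 carries a methyl ester, and the ring carbon next to C6 carries a methylthio group, as the drawn reaction has it: `COC(=O)[C@@:6]12[C@@H](SC)C[C@@H:3]([CH:8]=[CH:5]1)[O:1][C:4]2=O>>COC(=O)[C:6]1=[CH:5][CH:8]=[CH:3]C[C@@H]1SC.O=[C:4]=[O:1]`. As drawn, from left to right, this step is a retro-Diels-Alder loss of carbon dioxide from the bicyclic adduct of a 2-pyrone and an alkene.

C6 and C3 are the two bridgeheads of the bicycle, and three bridges of two atoms each run between them. One bridge is the alkene, with C5 attached to C6 and C8 attached to C3. Another is the cyclic ester, with the carbonyl carbon C4 attached to C6 and the ring oxygen O1 attached to C3. The third bridge is saturated: the carbon with the methylthio group is attached to C6, and a methylene group is attached to C3. C6 has no hydrogen; its four bonds go to the ester carbon, C4, C5 and the sulfur-bearing carbon. C3 bears one hydrogen and has the methylene group as a neighbour. C5 and C8 carry one hydrogen each. C4 carries its carbonyl oxygen besides O1 and C6.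

Now the change itself. The cyclic ester bridge comes off as one piece of three atoms: C6-C4 breaks and C3-O1 breaks, two bonds in the same step. C4, O1 and the carbonyl oxygen leave as carbon dioxide, `O=[C:4]=[O:1]`, and O1-C4 rises to a double bond. In the carbocycle left behind, C6-C5 rises to a double bond, C8-C3 rises to a double bond, and C5-C8 drops to a single bond. The product is `COC(=O)[C:6]1=[CH:5][CH:8]=[CH:3]C[C@@H]1SC`. Its ring has six atoms, with two carbon-carbon double bonds joined by a single bond. The methyl ester stays on C6, which is now a double-bond carbon. The methylthio group stays on the neighbouring saturated carbon, and the methylene group stays next to C3.

How far a bond has come means the share that it has made of its change in Wiberg bond order between the path's two ends; energies are electronic, at B3LYP-D3(BJ)/def2-SVP, in the gas phase, counted from the minimum at the reactant end of the path. This step's barrier is 28.3 kcal/mol and its reaction energy -16.0 kcal/mol. The saddle point in numbers: C6-C4 1.85 Å (bond order 0.54) and C3-O1 2.11 Å (bond order 0.29). 54%: so far, on the mean, the two breaking bonds have come at the saddle point; over 246 steps of the class, computed alike, the median is 54%, and the middle eight tenths run from 53% to 55%: this step lies at that median. Of these steps the half with a reaction energy of -9.5 kcal/mol or under has its saddle points at a median of 54%, the other half at 54%: within a point of each other: in this class the two halves do not part; this step is of the more downhill half. Three classes, computed alike and ordered by their median reaction energies, each with that median and, behind it, the median of how far the bonds have come at its saddle points: a retro-Diels-Alder loss of dinitrogen from the bicyclic adduct of an azine and an alkene, 376 steps: -35.3 kcal/mol, 39%; this step's class, 246 steps: -9.5 kcal/mol, 54%; a retro-Diels-Alder loss of an alkene from a bicyclooctadiene to an arene, 125 steps: -4.9 kcal/mol, 51%. Of every 100 steps of this step's class 0 have the bond in C6-C4's place further along at the saddle point, 100 the one in C3-O1's place, and in 0 the two are level or no call can be made; in this step C3-O1 is the further along. On a next step of this step's class allow for one point to either side of the class's median: eight of ten or more of its steps lie within that. With the geometries unchanged, a better level, ωB97M-V/def2-TZVP, gives this step a barrier of 35.6 kcal/mol and a reaction energy of -10.7 kcal/mol.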